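A: In `Clc1cccc([C@H:1]2[CH2:10][C@H:9]3[CH:11]=[CH:2][C@@H:3]2[CH:5]=[CH:8]3)c1>>Clc1cccc([CH:1]=[CH2:10])c1.[cH:9]1[cH:11][cH:2][cH:3][cH:5][cH:8]1` two bonds have to break, C9-C10 and C3-C1, and no bond forms between atoms that are unbonded in the reactant.

B: Where do those two bonds sit in the reactant?

A: The reactant holds a bicycle of eight carbons. C9 and C3 are its bridgeheads, each with one hydrogen, and three two-carbon bridges span them: C11 and C2 joined by a double bond, C8 and C5 joined by a double bond, and C10 and C1 joined by a single bond. Every ring of the bicycle has six members as drawn.

B: What hangs on that saturated bridge?

A: C10 is a methylene, and C1 carries the meta-chlorophenyl group. None of the bonds that change lies in that aryl ring.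

B: So what leaves when C9-C10 and C3-C1 break?

A: C1 and C10 leave as a two-carbon unit with the aryl ring still on C1. C1-C10 rises to a double bond, and that fragment is `C=Cc1cccc(Cl)c1`.

B: And what remains of the bicycle?

A: The atoms C9, C11, C2, C3, C5 and C8 already form a ring, and that ring remains as `c1ccccc1`.

B: Does any hydrogen move?

A: None does. Every carbon keeps the hydrogens it has as drawn: C10 has two, and the other seven have one each. Reactant and products carry no formal charge as drawn.

B: How high is the saddle point that links these structures?

A: No structure was relaxed in a solvent: each number there rests on single points at the gas-phase geometries and is set against the gas phase; energies are electronic, at B3LYP-D3(BJ)/def2-SVP, the barrier counted from the minimum at the reactant end of the path; 0.5 kcal/mol or less counts as about the same. The calculation finds a barrier of 23.4 kcal/mol in the gas phase. With the conductor-like model, acetonitrile lowers the barrier by 0.8 kcal/mol; toluene lowers it by 0.4 kcal/mol: the second counts as about the same as in the gas phase. With SMD, acetonitrile lowers the barrier by 0.7 kcal/mol; toluene lowers it by 0.2 kcal/mol: the second counts as about the same as in the gas phase. The conductor-like model and SMD lie within 0.5 kcal/mol of each other in the barrier, for each solvent. By charge is meant the IAO charge.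

B: The labelled atoms are the eight carbons of the bicycle, C1, C2, C3, C5, C8, C9, C10 and C11; at them C9-C10 and C3-C1 break, C1-C10 rises to a double bond, and the six bonds C9-C11, C11-C2, C2-C3, C3-C5, C5-C8 and C9-C8 end as the bonds of the ring that remains.

A: Signs aside, the labelled atoms bear about as much charge at the transition state as at the reactant end of the path. Of every 100 steps computed alike whose labelled atoms bear about as much charge, signs aside, at the transition state, acetonitrile in the conductor-like model lowers the barrier in 51, leaves it about the same in 33 and raises it in 16: this step is one of the 51 with the lower barrier; in SMD acetonitrile lowers this step's barrier. On the same geometries the more reliable ωB97M-V/def2-TZVP gives this step a gas-phase barrier of 31.6 kcal/mol.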